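How high is the barrier of this step, and how much does that number depend on the level of theory?

Start with the step as drawn, and with what sits on the reacting atoms: `COC(=O)[c:11]1[n:1][n:3][cH:9][n:5][n:2]1.CC(C)(C)[C:8]#[CH:6]>>COC(=O)[C@:11]12[N:1]=[N:3][C@H:9]([N:5]=[N:2]1)[C:8](C(C)(C)C)=[CH:6]2`. C11 carries the ester group, and C9, opposite it in the six-membered ring of four nitrogens and two carbons, carries a hydrogen. On the alkyne, C8 carries the tert-butyl group and C6 carries a hydrogen.

As drawn, from left to right, this step is a Diels-Alder reaction of an azine with an alkyne.

Two bonds form, C11-C6 and C9-C8. C6-C8 drops to a double bond, N1-N3 and N2-N5 rise to double bonds, and the ring bonds C11-N1, C11-N2, N3-C9 and N5-C9 drop to single bonds. In the product, C11 and C9 are joined by three bridges of two atoms each: N1 and N3, N2 and N5, C6 and C8.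

The saddle point and the minima on both sides were optimised at B3LYP-D3(BJ)/def2-SVP, and every other level here is a single point on those structures. How high does the saddle point lie at the geometry's own level? What do the other levels give for it? And how far does each of them differ from the geometry's own level?

Take the numbers one at a time. Unless the sentence names something else, read every energy as electronic energy at B3LYP-D3(BJ)/def2-SVP in the gas phase and every barrier as measured from the separated molecules. The step starts with a 9.9 kcal/mol barrier at B3LYP-D3(BJ)/def2-SVP in the gas phase, in electronic energy, above the separated molecules. With another basis set, the saddle point has a 12.9 kcal/mol barrier at B3LYP-D3(BJ)/def2-TZVP//B3LYP-D3(BJ)/def2-SVP in the gas phase, in electronic energy, above the separated molecules. With that basis set and another functional, the calculation gives a 9.7 kcal/mol barrier at PBE0-D3(BJ)/def2-TZVP//B3LYP-D3(BJ)/def2-SVP in the gas phase, in electronic energy, above the separated molecules. A further functional, on a further basis set, yields an 11.5 kcal/mol barrier at M06-2X/6-31G(d)//B3LYP-D3(BJ)/def2-SVP in the gas phase, in electronic energy, above the separated molecules.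

Now the product side, in the same order of levels. The step has a reaction energy of -45.6 kcal/mol at B3LYP-D3(BJ)/def2-SVP in the gas phase, in electronic energy, between the separate, relaxed molecules of the two sides. The next level has a reaction energy of -40.4 kcal/mol at B3LYP-D3(BJ)/def2-TZVP//B3LYP-D3(BJ)/def2-SVP in the gas phase, in electronic energy, between the separate, relaxed molecules of the two sides. The level after that has a reaction energy of -50.8 kcal/mol at PBE0-D3(BJ)/def2-TZVP//B3LYP-D3(BJ)/def2-SVP in the gas phase, in electronic energy, between the separate, relaxed molecules of the two sides. The last one has a reaction energy of -48.1 kcal/mol at M06-2X/6-31G(d)//B3LYP-D3(BJ)/def2-SVP in the gas phase, in electronic energy, between the separate, relaxed molecules of the two sides.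

Back to the barrier, and to the shifts against the geometry's own level. Take the basis set step at the start: from B3LYP-D3(BJ)/def2-SVP to B3LYP-D3(BJ)/def2-TZVP//B3LYP-D3(BJ)/def2-SVP the barrier, counted from the separated molecules, rises by 3.0 kcal/mol; both barriers are in electronic energy in the gas phase. For the next level, from B3LYP-D3(BJ)/def2-SVP to PBE0-D3(BJ)/def2-TZVP//B3LYP-D3(BJ)/def2-SVP the barrier, counted from the separated molecules, moves by 0.2 kcal/mol: the two values count as about the same; both barriers are in electronic energy in the gas phase. For the last level, from B3LYP-D3(BJ)/def2-SVP to M06-2X/6-31G(d)//B3LYP-D3(BJ)/def2-SVP the barrier, counted from the separated molecules, rises by 1.6 kcal/mol; both barriers are in electronic energy in the gas phase.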